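Look at this reaction, and read the groups off its left side: `CO[C@H:1]1[C:2](=O)[CH:8]=[C:5]1[N+](=O)[O-]>>CO/[CH:1]=[C:5](/[N+](=O)[O-])[CH:8]=[C:2]=O`. There C1 carries a methoxy group and a hydrogen, C2 a carbonyl oxygen, C5 a nitro group and C8 a hydrogen. The step drawn here, read from left to right, is an electrocyclic ring opening of a cyclobutenone to a vinylketene.

What does the ring look like as drawn? It is a four-membered carbon ring, and you walk around it from C1 to C2, on to C8, on to C5 and back to C1. C8-C5 is the ring's double bond, so the nitro group stands on an alkene carbon, and the carbonyl carbon C2 is joined to the other alkene carbon, C8. C1 is the one saturated ring carbon. It lies between the carbonyl carbon and the nitro-bearing carbon, and as drawn it is a stereocentre.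

Which bond breaks? C2-C1, the single bond from the carbonyl carbon to the methoxy-bearing carbon, breaks, and that opens the ring. It is the one bond broken in this step. Three other bonds change their order. C2-C8 rises to a double bond, C5-C1 rises to a double bond, and C8-C5 drops to a single bond.

What do you have on the right? The product is the open chain `CO/[CH:1]=[C:5](\[CH:8]=[C:2]=O)[N+](=O)[O-]`. C2 now bears two double bonds, one to its oxygen and one to C8. C1 now bears the methoxy group and its hydrogen on a double bond to C5, and it is no longer a stereocentre.

Both barriers are electronic energies in the gas phase, counted from the reactant at its lowest located minimum, on geometries from B3LYP-D3(BJ)/def2-SVP. At B3LYP-D3(BJ)/def2-SVP this step's barrier is 26.3 kcal/mol, at ωB97M-V/def2-TZVP 31.4 kcal/mol: a move by +5.1 kcal/mol. Its class, 578 steps computed alike, has a median of +3.4 kcal/mol for that change, with eight of ten from +2.4 kcal/mol to +4.4 kcal/mol: this step lies over the upper end of that span. A next step of this class computed alike: its barrier at B3LYP-D3(BJ)/def2-SVP plus the class's median, give or take 1.0 kcal/mol, is what to expect at ωB97M-V/def2-TZVP: it held in eight of ten or more of these steps. On this step itself 26.3 kcal/mol with the median added gives 29.7 kcal/mol, 1.7 kcal/mol from the 31.4 kcal/mol at ωB97M-V/def2-TZVP: outside that allowance.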